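`[Cl:9][C:2][Cl:8].C[Si](C)(C)C[C:4]#[C:7]C(F)(F)F`

If I change the group on C4 of this alkyne, what happens to the barrier for addition of the carbene, and what else changes with it?

The one position that varies here is the group on C4, and seven groups are tried there: (trimethylsilyl)methyl, 3-fluorophenyl, propyl, (methoxycarbonyl)methyl, isopropyl, isobutyl and dimethoxymethyl. Take the (trimethylsilyl)methyl member as drawn: `[Cl:9][C:2][Cl:8].C[Si](C)(C)C[C:4]#[C:7]C(F)(F)F>>C[Si](C)(C)C[C:4]1=[C:7](C(F)(F)F)[C@@:2]1([Cl:9])[Cl:8]`.

Read it from the left. The carbene `[Cl:9][C:2][Cl:8]` brings one carbon, C2, with two chlorines on it, Cl8 and Cl9. The alkyne `C[Si](C)(C)C[C:4]#[C:7]C(F)(F)F` brings the triple bond C4-C7. C7 carries a trifluoromethyl group, and C4 carries the group that we vary. On the right, C2 is bonded to both C4 and C7. Two new bonds form, then: C2-C4 and C2-C7. The link between C4 and C7, drawn triple on the left, is drawn double on the right. All seven members share this change, and the reacting atoms carry the same labels in each. Every product, as drawn, has a three-membered ring holding one double bond, with both chlorines on the ring carbon that bears no other group.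

What differs, then? Only what hangs on C4. The carbene stays the same, and the trifluoromethyl group on C7 stays the same. The varied group is bonded directly to C4, a reacting atom. A good way to sort the members is by the carbon bonded to C4.

Four members have a methylene carbon there: propyl, isobutyl, (methoxycarbonyl)methyl and (trimethylsilyl)methyl. Past that methylene they part ways. In propyl an unbranched carbon chain goes on, and in isobutyl the chain branches at the next carbon. In (methoxycarbonyl)methyl the next atom is the ester carbon, as in `COC(=O)CC#CC(F)(F)F`, and in (trimethylsilyl)methyl it is silicon. Two members have a carbon there that bears one hydrogen and two further groups: isopropyl, `CC(C)C#CC(F)(F)F`, with two methyl groups, and dimethoxymethyl, `COC(C#CC(F)(F)F)OC`, with two oxygens. One member, `Fc1cccc(C#CC(F)(F)F)c1`, has a ring carbon there, that of the 3-fluorophenyl group.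

That leaves three questions open. How high is the barrier across these groups? Does the reaction energy change along with it? And what do the transition states look like, in their distances and in the charge at C4?

Start with the barrier. Throughout, the level is ωB97M-V/def2-TZVP//B3LYP-D3(BJ)/def2-SVP in the gas phase and the energies are given in electronic energy, unless something else is named; a barrier is counted from the complex of the two partners. Two members from different groups of our sorting stand side by side here: the barrier in electronic energy above the complex of the two partners at ωB97M-V/def2-TZVP//B3LYP-D3(BJ)/def2-SVP in the gas phase for the (trimethylsilyl)methyl member, 9.3 kcal/mol, and that for the 3-fluorophenyl member, 9.3 kcal/mol, are about the same. Next come two other methylene-linked members: the barrier in electronic energy above the complex of the two partners at ωB97M-V/def2-TZVP//B3LYP-D3(BJ)/def2-SVP in the gas phase for the propyl member, 8.0 kcal/mol, and that for the (methoxycarbonyl)methyl member, 8.5 kcal/mol, are about the same. Now a member with a branch directly on C4 meets one with its branch a carbon away: the barrier in electronic energy above the complex of the two partners at ωB97M-V/def2-TZVP//B3LYP-D3(BJ)/def2-SVP in the gas phase for the isopropyl member, 7.7 kcal/mol, and that for the isobutyl member, 8.2 kcal/mol, are about the same. The one member still open comes in with a 7.5 kcal/mol barrier in electronic energy above the complex of the two partners at ωB97M-V/def2-TZVP//B3LYP-D3(BJ)/def2-SVP in the gas phase for the dimethoxymethyl member. The whole series spans a range of 1.8 kcal/mol between the lowest and the highest value of the barrier in electronic energy above the complex of the two partners at ωB97M-V/def2-TZVP//B3LYP-D3(BJ)/def2-SVP in the gas phase in the series.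

Does the reaction energy change from member to member along with the barrier? Go through the same groups in turn. Among the methylene-linked members, the calculation has a reaction energy for the (trimethylsilyl)methyl member of -63.4 kcal/mol in electronic energy between the minima at the two ends of the path at ωB97M-V/def2-TZVP//B3LYP-D3(BJ)/def2-SVP in the gas phase. Beside it stands a reaction energy for the propyl member of -63.3 kcal/mol in electronic energy between the minima at the two ends of the path at ωB97M-V/def2-TZVP//B3LYP-D3(BJ)/def2-SVP in the gas phase. The chain that branches past its methylene comes with a reaction energy for the isobutyl member of -63.2 kcal/mol in electronic energy between the minima at the two ends of the path at ωB97M-V/def2-TZVP//B3LYP-D3(BJ)/def2-SVP in the gas phase. With the ester group in the chain, we meet a reaction energy for the (methoxycarbonyl)methyl member of -61.9 kcal/mol in electronic energy between the minima at the two ends of the path at ωB97M-V/def2-TZVP//B3LYP-D3(BJ)/def2-SVP in the gas phase. Turning to a carbon on C4 that bears one hydrogen, the two methyl groups give a reaction energy for the isopropyl member of -63.2 kcal/mol in electronic energy between the minima at the two ends of the path at ωB97M-V/def2-TZVP//B3LYP-D3(BJ)/def2-SVP in the gas phase. The two oxygens give a reaction energy for the dimethoxymethyl member of -62.7 kcal/mol in electronic energy between the minima at the two ends of the path at ωB97M-V/def2-TZVP//B3LYP-D3(BJ)/def2-SVP in the gas phase. With a ring carbon on C4 there is a reaction energy for the 3-fluorophenyl member of -64.7 kcal/mol in electronic energy between the minima at the two ends of the path at ωB97M-V/def2-TZVP//B3LYP-D3(BJ)/def2-SVP in the gas phase. Now that all seven values stand before us, we can set them beside the barriers: across the series the barrier in electronic energy above the complex of the two partners at ωB97M-V/def2-TZVP//B3LYP-D3(BJ)/def2-SVP in the gas phase shows no usable straight-line relation with the reaction energy in electronic energy between the minima at the two ends of the path at ωB97M-V/def2-TZVP//B3LYP-D3(BJ)/def2-SVP in the gas phase.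

Now the transition states, and first a word on terms: by bond order is meant the Wiberg bond order in the IAO basis, by charge the IAO charge, at B3LYP-D3(BJ)/def2-SVP. Where along the path does the saddle point lie? The transition state is early in all seven members. How far is C2 from each of the two alkyne carbons there? With carbon chains on C4, the optimised structures have lengths of 2.13 Å for C2-C4 and 2.60 Å for C2-C7 at the transition state of the propyl member and lengths of 2.13 Å for C2-C4 and 2.60 Å for C2-C7 at the transition state of the isobutyl member. Where the atom past the methylene is silicon or the ester carbon, the geometries have lengths of 2.12 Å for C2-C4 and 2.57 Å for C2-C7 at the transition state of the (trimethylsilyl)methyl member and lengths of 2.11 Å for C2-C4 and 2.62 Å for C2-C7 at the transition state of the (methoxycarbonyl)methyl member. The two members with one hydrogen on the carbon bonded to C4 show lengths of 2.17 Å for C2-C4 and 2.62 Å for C2-C7 at the transition state of the isopropyl member and lengths of 2.17 Å for C2-C4 and 2.71 Å for C2-C7 at the transition state of the dimethoxymethyl member. With a ring carbon bonded to C4, the structure has lengths of 2.20 Å for C2-C4 and 2.64 Å for C2-C7 at the transition state of the 3-fluorophenyl member.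

The remaining quantity is the charge on C4, the atom that carries the varied group. Among the methylene-linked members we meet C4 with a charge of 0.09 e at the transition state of the (trimethylsilyl)methyl member, C4 with a charge of 0.08 e at the transition state of the isobutyl member and C4 with a charge of 0.08 e at the transition state of the (methoxycarbonyl)methyl member. The unbranched chain has C4 with a charge of 0.08 e at the transition state of the propyl member. The two members with one hydrogen on the neighbouring carbon have C4 with a charge of 0.07 e at the transition state of the isopropyl member and C4 with a charge of 0.04 e at the transition state of the dimethoxymethyl member. With a ring carbon as the neighbour, we meet C4 with a charge of 0.06 e at the transition state of the 3-fluorophenyl member.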